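Bonds to make and break in `C[C:1](C)=[C:3](N)/[C:7](C)=[CH:6]\N>>C[C:1]1(C)[C@:3]2(N)[C@@H:6](N)[C@@:7]21C`: C3-C6 and C7-C1 form, and C3-C1 and C7-C6 each drop to a single bond. The bonds that change in this step: two carbon-carbon bonds form and two carbon-carbon double bonds become single bonds; the members of its class, steps that start from one molecule, drawn from a public data set and recomputed here, share this pattern. The class takes in which changing bonds share an atom and leaves out all else in a structure; in size the members go up to 9 non-hydrogen atoms. The reactant is an open-chain diene with two amino groups, and the four reacting carbons are the four carbons of the diene, in the order C1, C3, C7, C6. C1 is one end of the diene and carries two methyl groups. C3 carries one amino group, and a single bond links it to C7. C7 carries a methyl group. C6, the other end of the diene, carries a hydrogen and the second amino group. Each new bond links an inner carbon of the diene to the end of the other double bond. At the saddle point the reacting atoms form a ring of four atoms. The product is bicyclic: two three-membered carbon rings share the bond between C3 and C7, with C1 and C6 as the two bridges. C3 now bears three ring carbons and its amino group, and C7 bears three ring carbons and its methyl group. C1 bears C3 and C7 beside its two methyl groups, and C6 bears those same two carbons beside its hydrogen and amino group. On geometries from B3LYP-D3(BJ)/def2-SVP throughout: electronic energies in the gas phase, with barriers from the minimum at the reactant end of the path. This step's barrier is 73.0 kcal/mol at M06-2X/def2-TZVP and 73.9 kcal/mol at ωB97M-V/def2-TZVP: it moves by +0.9 kcal/mol. That move has a median of -0.8 kcal/mol in its class (53 steps computed alike) and runs from -2.1 kcal/mol to +1.3 kcal/mol in eight of ten: this step lies inside that span. Here the allowance outweighs the class's median move, -0.8 kcal/mol; for a next step of this class computed alike, add the class's median to its barrier at M06-2X/def2-TZVP and allow 2.1 kcal/mol either way for the barrier at ωB97M-V/def2-TZVP: in the class itself that held for eight of ten or more of the steps. This step's own barriers, 73.0 kcal/mol at M06-2X/def2-TZVP and 73.9 kcal/mol at ωB97M-V/def2-TZVP, differ by 0.9 kcal/mol; once the median is added the distance is 1.7 kcal/mol (the sum: 72.2 kcal/mol): within the allowance; here the barrier at M06-2X/def2-TZVP taken as it is lies nearer than the sum. This step is itself among the 53 steps counted.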